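At the reactant end of the path stand two molecules, and the reaction as drawn puts them beside what they become: `O=C1CC[N+:7](=[CH2:6])[N-:5]1.C/[CH:8]=[CH:4]\CC#N>>C[C@@H:8]1[N:5]2C(=O)CC[N:7]2[CH2:6][C@@H:4]1CC#N`. The left-hand partner, `[CH2:6]=[N+:7]1CCC(=O)[N-:5]1`, is a ring of carbon and nitrogen atoms that holds a carbonyl group. Its two nitrogens are joined to each other. N5 carries the negative formal charge and is bonded to the carbonyl carbon. N7 carries the positive formal charge and has a double bond to the methylene carbon C6, which stands outside the ring. The other partner, `C/[CH:8]=[CH:4]\CC#N`, is an alkene: C8 bears a methyl group, C4 bears a cyanomethyl group, and the double bond C4-C8 joins them.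

As drawn, from left to right, this step is a 1,3-dipolar cycloaddition of an azomethine imine to an alkene.

Two bonds form, C6-C4 and N5-C8, one at each carbon of the alkene. C6-N7 drops to a single bond, and C4-C8 drops to a single bond. In the product, `C[C@H:8]1[C@@H:4](CC#N)[CH2:6][N:7]2CCC(=O)[N:5]12`, neither N5 nor N7 carries a formal charge, and C6, N7, N5, C8 and C4 stand in a new ring. The methyl group stays on C8 and the cyanomethyl group stays on C4, and each of these two carbons now carries four different groups. The ring of the left-hand partner stays intact.

To follow the path, energies and bond orders are needed. Unless the sentence names something else, read every energy as electronic energy at B3LYP-D3(BJ)/def2-SVP in the gas phase and every barrier as measured from the complex of the two partners. By bond order is meant the Wiberg bond order in the IAO basis. Two pairs of atoms carry the story: C6 with C4, and N5 with C8. Near the reactant end of the stretch, how far apart do these pairs stand? 3% into the stretch of the path in which the bonds change, the electronic energy at B3LYP-D3(BJ)/def2-SVP in the gas phase stands at 9.0 kcal/mol above the complex of the two partners; C6-C4 is 2.79 Å long (bond order 0.06), N5-C8 is 2.62 Å long (0.05).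

Where on the way does the transition state lie? The transition state lies at 45% of the stretch of the path in which the bonds change.

How high does it stand? The calculation finds a barrier of 17.0 kcal/mol at B3LYP-D3(BJ)/def2-SVP in the gas phase, in electronic energy, above the complex of the two partners. Beside it stands a barrier of 19.2 kcal/mol at ωB97M-V/def2-TZVP//B3LYP-D3(BJ)/def2-SVP in the gas phase, in electronic energy, above the complex of the two partners.

How far has the pair of forming bonds come at that saddle point, counted in bond order? At the transition state the two forming bonds stand, on average, at 35% of their change in bond order; under 40% counts as early and over 60% as late, so it is early; the per cent of the stretch measures something else, the place on the way.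

Beyond the transition state the atoms to look at are the same, C6 with C4 and N5 with C8. What do they show at a point on the product side of the saddle? 77% into the stretch of the path in which the bonds change, the electronic energy at B3LYP-D3(BJ)/def2-SVP in the gas phase stands at 0.2 kcal/mol above the complex of the two partners; C6-C4 is 1.71 Å long (bond order 0.86), N5-C8 is 1.91 Å long (0.67). The point at 77% of that stretch is not the path's end: its energy stands 28.6 kcal/mol above the minimum at the product end of the path. The calculation gives a reaction energy of -28.4 kcal/mol at B3LYP-D3(BJ)/def2-SVP in the gas phase, in electronic energy, between the minima at the two ends of the path.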